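In `C[C:4](C)=[NH+:5][O-:8]` the carbon C4 bears two methyl groups and is drawn with a double bond to N5; N5 holds a hydrogen and a formal positive charge, and its neighbour O8 holds the formal negative charge. The partner `C[CH3:9]` offers a methyl carbon C9 that bears the other methyl group and the hydrogen H9. The product `C[C:4](C)([NH:5][OH:8])[CH2:9]C` shows what the step must do. C4-C9 forms, which gives C4 a fourth carbon or nitrogen neighbour. O8-H9 forms, and C9-H9 breaks, so H9 passes from carbon to oxygen and both formal charges vanish. C4-N5 drops to a single bond. All of this is written as one step, `C[C:4](C)=[NH+:5][O-:8].C[CH3:9]>>C[C:4](C)([NH:5][OH:8])[CH2:9]C`, with an unactivated carbon-hydrogen bond of an alkane among the bonds given up.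

The saddle point and the minima on both sides of it were optimised at B3LYP-D3(BJ)/def2-SVP in the gas phase, and every other level enters as a single point on those structures. Two questions are then open. How high is the barrier of such a step? How far does the number differ between the levels applied to it? An energy needs its convention stated once: barriers are counted from the separated molecules; unless something else is named they are given in electronic energy, in the gas phase, at B3LYP-D3(BJ)/def2-SVP. For the geometry's own level the result is a barrier of 41.1 kcal/mol in electronic energy above the separated molecules at B3LYP-D3(BJ)/def2-SVP in the gas phase. With the dispersion term left out, the same structures yield a barrier of 47.7 kcal/mol in electronic energy above the separated molecules at B3LYP/def2-SVP//B3LYP-D3(BJ)/def2-SVP in the gas phase. The next level in the series gives a barrier of 43.4 kcal/mol in electronic energy above the separated molecules at M06-2X/def2-TZVP//B3LYP-D3(BJ)/def2-SVP in the gas phase. The remaining level returns a barrier of 43.1 kcal/mol in electronic energy above the separated molecules at ωB97M-V/def2-TZVP//B3LYP-D3(BJ)/def2-SVP in the gas phase.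

The shifts are taken in the same order. For the dispersion term, at B3LYP-D3(BJ)/def2-SVP, in electronic energy, the D3(BJ) dispersion term lowers the barrier, counted from the separated molecules, by 6.6 kcal/mol. Next, set against B3LYP-D3(BJ)/def2-SVP, M06-2X/def2-TZVP//B3LYP-D3(BJ)/def2-SVP raises the barrier, counted from the separated molecules, by 2.3 kcal/mol, both in electronic energy in the gas phase. Finally, set against B3LYP-D3(BJ)/def2-SVP, ωB97M-V/def2-TZVP//B3LYP-D3(BJ)/def2-SVP raises the barrier, counted from the separated molecules, by 2.0 kcal/mol, both in electronic energy in the gas phase.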